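How high is the barrier for `[CH2:4]1[C@H](Oc2c(ccc(O)c2)[C@H:8]1[O:7][C:6](C)=[O:9])CCCCCCC>>c1c(O)ccc2[CH:8]=[CH:4][C@@H](CCCCCCC)Oc12.[OH:9][C:6](C)=[O:7]`, and how far do the changing bonds stretch at the saddle point?

The forecaster pictured the carbonyl oxygen O9 reaching back to take H4 from C4 as C8-O7 broke. In kind, the step is a loss of acetic acid from an acetate.

Let us read the drawn structures slowly. The acetate sits on C8, and C8 also carries the aromatic ring. H4 sits on the neighbouring C4. As drawn, O9-H4 forms while C8-O7 and C4-H4 break. C6-O9 becomes single, O7-C6 becomes a double bond, and C4-C8 becomes double.

Now the reasoning behind the forecast. The forecaster reasoned that C8 was benzylic and that the ring oxygen and the para hydroxyl group would both feed electrons into a cation developing there. It pictured the transition state as an ion pair of a stabilised benzylic cation and an acetate. The acetate would then pluck a proton from C4. C8-O7 should therefore stretch much further than C4-H4. The forecaster assumed that in the gas phase only the molecule itself would support that separation of charge. It expected the cost of that separation to remain high. It judged that the benzylic centre and the two donors would lower the barrier appreciably. It reasoned that an electronic energy would give the moving hydrogen no zero-point relief.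

Now we turn to the calculation. Both energies and geometries stem from a neural network potential named OrbMol v2. The potential was built to copy ωB97M-V/def2-TZVPD. A small network trained on like steps at the potential's target DFT level corrected each electronic energy. For the numbers below, the measure is gas-phase electronic energy, from the minimum on the reactant side.

So how high is the climb? The calculation gives a barrier that comes to 44.2 kcal/mol. The blind forecast of 36.0 kcal/mol for the barrier turned out 8.2 kcal/mol too low. Setting the product side against the reactant side, the step has a 9.1 kcal/mol reaction energy, between the two end minima, the products lying together as one complex. The barrier is that of a single initial conformer.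

Next come the bonds, taken one at a time. GFN2-xTB gave the bond orders, of Wiberg's kind. The new bond shows a bond order of 0.28 for O9-H4 at the saddle point. Its geometry appears as O9-H4 at 1.41 Å at the saddle and O9-H4 at 0.98 Å at the path's product end.

Within the acetate unit, the saddle point carries a bond order of 1.40 for C6-O9 at the transition state and a bond order of 1.52 for O7-C6. In the ring, the computed structure has a bond order of 1.31 for C4-C8.

Now the two bonds that break. The bond to the acetate oxygen shows a bond order of 0.17 for C8-O7. The geometry has C8-O7 at 1.46 Å in the path's first minimum and C8-O7 at 2.24 Å in the transition structure. The forecast of 2.30 Å for C8-O7 came out 0.06 Å too long.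

The remaining bond shows a bond order of 0.54 for C4-H4. Here the two structures give C4-H4 at 1.09 Å at the path's start and C4-H4 at 1.26 Å at the transition state. For this carbon-hydrogen bond, the guess of 1.25 Å for C4-H4 turned out 0.01 Å too short. Zero-point energy is missing from the electronic energies, and a hydrogen moves in this step.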